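In `CC(=O)[CH:9]=[N+:1]=[N-:8].C[CH:5]=[S:3]>>CC(=O)[C@H:9]1[N:1]=[N:8][C@H:5](C)[S:3]1`, which bonds have to be made and broken, and what stands at the atoms that carry them?

The step drawn here, read from left to right, is a 1,3-dipolar cycloaddition of a diazo compound to a thiocarbonyl group.

C9-S3 and N8-C5 have to be made, each between an atom of one molecule and an atom of the other. No bond is broken outright: C9-N1 drops to a single bond, and S3-C5 drops to a single bond. On the left stands the diazo compound `CC(=O)[CH:9]=[N+:1]=[N-:8]`: C9 carries a hydrogen and an acetyl group and is joined to N1, which bears a positive formal charge, and N1 is joined to the terminal N8, which bears a negative one. Its partner is the thioaldehyde `C[CH:5]=[S:3]`, in which C5 carries a hydrogen and a methyl group and S3 is bound to C5 alone. On the right stands `CC(=O)[C@H:9]1[N:1]=[N:8][C@H:5](C)[S:3]1`, one neutral five-membered ring of C9, N1, N8, C5 and S3, with N1-N8 drawn as a double bond. C9 and C5 are both drawn as stereocentres.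

All energies are electronic energies in the gas phase; reaction energies are differences between the separate, relaxed molecules of the two sides; the geometries come from B3LYP-D3(BJ)/def2-SVP and stay the same at both levels. This step's reaction energy reads -25.8 kcal/mol at M06-2X/def2-TZVP and -28.7 kcal/mol at ωB97M-V/def2-TZVP; that is a shift of -2.9 kcal/mol. Over 71 counted steps of this class, the median shift is -3.3 kcal/mol and eight of ten fall between -4.0 kcal/mol and -2.6 kcal/mol; this step is among those counted and lies inside that span. On a further step of the class, the reaction energy at ωB97M-V/def2-TZVP is estimated as the one at M06-2X/def2-TZVP less 3.3 kcal/mol, allowing 0.7 kcal/mol, that span's farthest reach from its median; what the margin covers is the shift's spread among the counted steps, not the error of either level. This step by the rule: -25.8 kcal/mol less 3.3 kcal/mol comes to -29.1 kcal/mol, against -28.7 kcal/mol at ωB97M-V/def2-TZVP; the two values lie 0.4 kcal/mol apart, inside the margin.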